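What has to be made and what has to be broken in `O[N:9]([CH:1]=[O:5])[C:10](O)([OH:6])[CH3:3]>>O[N:9]([CH:1]([OH:5])[CH3:3])[C:10](O)=[O:6]`? C1-C3 and O5-H6 have to be made, C3-C10 and O6-H6 have to be broken.

A carbon-carbon bond forms, a hydrogen-oxygen bond forms, a carbon-carbon bond breaks, a hydrogen-oxygen bond breaks, a carbon-oxygen single bond becomes a double bond and a carbon-oxygen double bond becomes a single bond: this step and the other members of its class, steps that start from one molecule, taken from two public data sets and computed anew, share this pattern of bonds. For the class it counts which bonds change and which of them share an atom, nothing else in the molecule; no member has more than 10 non-hydrogen atoms.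

What does the reactant hold? It is built round N9, which bears a hydroxyl group and two carbons. One of these carbons, C1, is a formyl carbon with one hydrogen and a double bond to O5. The other, C10, carries the methyl group with its carbon C3, the hydroxyl group O6-H6 and one further hydroxyl group. Which atoms change partner? There are two: the methyl carbon C3, from C10 to C1, and H6, from O6 to O5. Which atoms take part in the ring at the saddle point? C1, C3, C10, O6, H6 and O5 form a six-membered ring at the transition state, and N9 lies outside it. What happens to the two carbon-oxygen bonds? C10-O6 rises to a double bond and C1-O5 drops to a single bond. And what is new in the product? C1 now carries the methyl group and the hydroxyl group O5-H6 next to its one hydrogen, and C10 carries a double bond to O6 next to its one hydroxyl group.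

B3LYP-D3(BJ)/def2-SVP for energies, geometries and harmonic frequencies alike, an ideal gas at 298.15 K and 1 atm; in this class one molecule passes through the saddle point, and barriers count from the minimum at the reactant end of the path. The Gibbs free energy of activation is the electronic barrier plus the changes in zero-point energy and thermal enthalpy, plus the entropy term, which is minus the temperature times the change in entropy. This step has an electronic barrier of 80.0 kcal/mol; in free energy it stands at 77.0 kcal/mol: a correction of -3.0 kcal/mol. Four in five of 162 counted steps of the class show a correction from -4.0 kcal/mol to -1.5 kcal/mol, median -2.6 kcal/mol; this step's correction lies inside that range. The rule to carry over: electronic barrier less 2.6 kcal/mol gives the barrier in free energy, within 1.4 kcal/mol for at least four in five counted steps. For this step the median correction gives 77.4 kcal/mol, the computed barrier 77.0 kcal/mol: a gap of 0.4 kcal/mol, inside the margin.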